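`[CH2:7]=[CH2:10].Fc1c(F)c(F)c([C:2](=[O:3])[O:5][OH:1])c(F)c1F>>[CH2:7]1[CH2:10][O:1]1.Fc1c(F)c(F)c([C:2]([OH:3])=[O:5])c(F)c1F`

`[CH2:7]=[CH2:10].Clc1ccc([C:2](=[O:3])[O:5][OH:1])cc1>>[CH2:7]1[CH2:10][O:1]1.Clc1ccc([C:2]([OH:3])=[O:5])cc1`

Read from left to right, both reactions drawn here are of one class: each is an epoxidation of an alkene by a peracid (the Prilezhaev reaction).

Start with what stays the same: in both the pentafluorophenyl member and the 4-chlorophenyl member the alkene is ethene, with its double bond between C7 and C10, and the oxidant carries one peracid unit. In that unit C2 is the carbonyl carbon, double-bonded to O3 and single-bonded to O5; O5 is bonded on to O1, and O1 holds H1. In both reactions O1 is the oxygen handed over. C7-O1 and C10-O1 form, and O1 ends up bridging the two carbons. O1-O5 breaks, O1-H1 breaks, and H1-O3 forms, so the hydrogen passes across to the carbonyl oxygen. C7-C10 drops to a single bond. C2-O3 drops to a single bond and O5-C2 rises to a double bond, so O3 becomes the hydroxyl oxygen of the acid and O5 its carbonyl oxygen.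

The one change between the members is the aryl group on C2. In the pentafluorophenyl member it is a benzene ring with fluorine on all five free ring positions; in the 4-chlorophenyl member it is a benzene ring with one chlorine on the carbon opposite the point of attachment and hydrogen on the other four. C2 itself is in none of the bonds that form or break, though it stands next to O3 and O5, which are; the halogens sit further off, out on the ring. The products are oxirane, a three-membered ring of two carbons and one oxygen, and a carboxylic acid that keeps its member's aryl group.

Both members' barriers are counted from the separated molecules; each structure is the one optimised at B3LYP-D3(BJ)/def2-SVP, whatever the level of its energy; gaps of 1.0 kcal/mol or less are left uncalled; every barrier below is an electronic energy in the gas phase.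

The pentafluorophenyl member's barrier stands at 12.9 kcal/mol and the 4-chlorophenyl member's at 14.7 kcal/mol at B3LYP-D3(BJ)/def2-SVP; between the two lies a gap of 1.8 kcal/mol, the pentafluorophenyl member being the lower.

The barriers at ωB97M-V/def2-TZVP are 22.5 kcal/mol for the pentafluorophenyl member and 24.6 kcal/mol for the 4-chlorophenyl member, a gap of 2.1 kcal/mol with the pentafluorophenyl member as the lower.

The pentafluorophenyl member's barrier moves by +9.6 kcal/mol from B3LYP-D3(BJ)/def2-SVP to ωB97M-V/def2-TZVP, the 4-chlorophenyl member's by +9.9 kcal/mol; with its sign, as the 4-chlorophenyl member's barrier less the pentafluorophenyl member's, the gap reads +1.8 kcal/mol and then +2.1 kcal/mol: a move of 0.3 kcal/mol.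

Taking the counted pairs of the class together, 474 pairs of 397 reactions, a single barrier moves by a median of 11.5 kcal/mol, the gap of a pair by a median of 0.7 kcal/mol, signs left aside; eight of ten gaps stay within 1.3 kcal/mol; where the gap is called at B3LYP-D3(BJ)/def2-SVP, in 354 pairs, the order holds at ωB97M-V/def2-TZVP in 334, turns in 2 and is too close to call in 18; this pair is one of those counted.

For a further pair of this class, take the gap at B3LYP-D3(BJ)/def2-SVP as the estimate of the gap at ωB97M-V/def2-TZVP, usually to within 1.3 kcal/mol; the barriers themselves move at least twice as far: 11.5 kcal/mol in the median against 0.7 kcal/mol; how true either level is lies outside these numbers.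

This pair's gap moves by 0.3 kcal/mol, within the allowance of 1.3 kcal/mol; the pentafluorophenyl member has the lower barrier at B3LYP-D3(BJ)/def2-SVP and at ωB97M-V/def2-TZVP alike: the order holds.

How often such an estimate holds was counted on some computed cases of the class; for further cases it may hold less often.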